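`COC(=O)[C:11]1=[CH:8][C@@H:2]2[C:5](=O)[O:6][C@H:4]1[C:7](c1ncco1)=[CH:3]2`

Take the drawing first, and read it with me. C4 carries the lactone oxygen O6, and its two carbon neighbours are C11, which bears the ester group, and C7, which bears the oxazolyl group. At the other bridgehead, C2 holds the lactone carbonyl carbon C5, and O6 closes the bridge from C5 back to C4. Here is the step as drawn: `COC(=O)[C:11]1=[CH:8][C@@H:2]2[C:5](=O)[O:6][C@H:4]1[C:7](c1ncco1)=[CH:3]2>>COC(=O)[c:11]1[cH:8][cH:2][cH:3][c:7](-c2ncco2)[cH:4]1.O=[C:5]=[O:6]`.

As drawn, from left to right, this step is a retro-Diels-Alder loss of carbon dioxide from the bicyclic adduct of a 2-pyrone and an alkyne.

Which bonds go? C2-C5 breaks and C4-O6 breaks, so C5 and O6 leave as carbon dioxide. The six carbons C2, C3, C7, C4, C11 and C8 remain as a benzene ring, with the ester group on C11 and the oxazolyl group on C7.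

What would you forecast from these structures alone? The forecaster reasoned that C4-O6 should be the weaker of the two bonds. It reasoned that stretching C4-O6 would build positive character at C4, and mistakenly thought that the oxazolyl group could delocalize it; that group sits on C7, the middle carbon of the allyl unit, where the charge does not spread. It argued, also mistakenly, that stretching C2-C5 would put charge on C2 with no comparable stabilization; in fact charge on C2 could spread to C7 and C11, which bear the oxazolyl and ester groups. The forecaster concluded that C4-O6 should lengthen ahead of C2-C5. It expected both bonds to break through a single transition state with no intermediate. The forecaster reasoned that the barrier should reflect the cost of stretching two sigma bonds, offset by stabilization from the forming ring. It judged that the strong driving force would leave the transition state central.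

Now to the calculation. What follows is electronic energy at B3LYP-D3(BJ)/def2-SVP in the gas phase wherever nothing else is named, with each barrier counted from the minimum at the reactant end of the path. The bond orders are of Wiberg's kind, in the IAO basis and the charges are IAO charges.

How high is the pass? One answer is a barrier of 18.9 kcal/mol in electronic energy above the minimum at the reactant end of the path at ωB97M-V/def2-TZVP//B3LYP-D3(BJ)/def2-SVP in the gas phase. The path's own answer is a barrier of 14.6 kcal/mol in electronic energy above the minimum at the reactant end of the path at B3LYP-D3(BJ)/def2-SVP in the gas phase. The blind forecast of 28.0 kcal/mol for the barrier in electronic energy above the minimum at the reactant end of the path at B3LYP-D3(BJ)/def2-SVP in the gas phase lies 13.4 kcal/mol over the calculated value.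

Where does the transition state lie? The transition state comes at 35% of the stretch of the path in which the bonds change. The blind forecast that the transition state would be central holds: judged by how far the bond changes have come at the transition state, 40% on average (under 40% early, over 60% late), the transition state is central; the per cent of the stretch says where it lies on the way, which is another measure.

Now look at the two breaking bonds, C2-C5 and C4-O6: 49% into the stretch of the path in which the bonds change, the electronic energy at B3LYP-D3(BJ)/def2-SVP in the gas phase stands at 11.0 kcal/mol above the minimum at the reactant end of the path; C2-C5 is 1.93 Å long (bond order 0.42), C4-O6 is 2.00 Å long (0.28).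

Do C4-O6 and C2-C5 change together or one after the other? The blind forecast that C4-O6 would change before C2-C5 along the path has the numbers leaning in its favour: the bond orders put C4-O6 ahead, though its lead is not wide enough on every measure for a firm call.

Keep your eye on the same pair of atoms at each bridgehead, C2 with C5 and C4 with O6: 95% into the stretch of the path in which the bonds change, the electronic energy at B3LYP-D3(BJ)/def2-SVP in the gas phase stands at 22.2 kcal/mol below the minimum at the reactant end of the path; C2-C5 is 2.37 Å long (bond order 0.08), C4-O6 is 2.31 Å long (0.03). The point at 95% of that stretch is not the path's end: its energy stands 30.3 kcal/mol above the minimum at the product end of the path. The step as a whole has a reaction energy in electronic energy between the minima at the two ends of the path at B3LYP-D3(BJ)/def2-SVP in the gas phase that comes to -52.5 kcal/mol.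

And the shape of the path? The blind forecast that the path would run in one stage holds: along the path the bonds change in one stage.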